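`C1[CH2:2][CH:3]1[C:5]#[CH:8]`

What has to be known about this rearrangement, and what can simply be read off the drawing? Begin with the ring of four atoms in which the bonds change: C2, C3, C5 and C8. In the reactant `C1[CH2:2][CH:3]1[C:5]#[CH:8]` three of its four sides are already bonds. C2 and C3 are neighbours in a three-membered ring, C3 carries the ethynyl group through C5, and C5 is triply bonded to C8, which bears H8. The fourth side, between C8 and C2, is open.

The product `C1[CH2:2][CH:8]=[C:5]=[CH:3]1` is a five-membered ring in which C5 holds two double bonds, one to C3 and one to C8. Comparing the two drawings gives the list of changes. C8-C2 forms. C3-C2 breaks. C5-C3 rises to a double bond. The triple bond of C8-C5 becomes a double bond. H8 stays on C8 throughout.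

The drawings leave the rest open. How high is the barrier? Where on the path does the transition state lie? How does the path run, in one go or through a resting place? And at the top, how do the closing bond and the opening bond stand relative to each other?

Two conventions are needed ahead of any number. For the bonds, charges are IAO charges and bond orders are Wiberg bond orders in the IAO basis. For the energies, what follows is electronic energy at B3LYP-D3(BJ)/def2-SVP in the gas phase wherever nothing else is named, with each barrier counted from the minimum at the reactant end of the path.

Now to the reactant end of the path. The thing to look at there is the gap between C8 and C2 on the open side of the four-atom ring, and the cyclopropane bond on an adjacent side. The calculation finds that at 1% of the stretch of the path in which the bonds change the electronic energy at B3LYP-D3(BJ)/def2-SVP in the gas phase is 60.3 kcal/mol above the minimum at the reactant end of the path, with C8-C2 at 2.51 Å (bond order 0.02), C3-C2 at 1.55 Å (0.86).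

The next question is where the top comes. In the computed path the transition state comes at 60% of the stretch of the path in which the bonds change, and judged by how far the bond changes have come, the transition state is central. As for the two sigma bonds there, at the transition state, C3-C2 is further along than C8-C2. Each bond also has its own midpoint to be located: C3-C2 reaches half of its change at 53% of the stretch of the path in which the bonds change, while C8-C2 reaches half of its change at 66% of that stretch. On the question of a resting place, the path runs in one stage.

Beyond the top the same two distances are worth a second look, now on the product side of the path, where the five-membered ring is being closed. There, at 76% of the stretch of the path in which the bonds change the electronic energy at B3LYP-D3(BJ)/def2-SVP in the gas phase is 72.9 kcal/mol above the minimum at the reactant end of the path, with C8-C2 at 1.85 Å (bond order 0.70), C3-C2 at 1.98 Å (0.18).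

That leaves the height of the top itself. The saddle point stands at a barrier of 79.3 kcal/mol in electronic energy above the minimum at the reactant end of the path at B3LYP-D3(BJ)/def2-SVP in the gas phase. A sceptic asks whether that figure hangs on one method alone; a single-point energy on the same geometry yields a barrier of 77.1 kcal/mol in electronic energy above the minimum at the reactant end of the path at ωB97M-V/def2-TZVP//B3LYP-D3(BJ)/def2-SVP in the gas phase.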